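`CC(C)=C(C)N[CH:9](N)[OH:1]`

Start with the ring of four atoms at the saddle point of this step: C9, O1, H1 and H9. Which molecule carries them? The reaction as drawn is `CC(C)=C(C)N[CH:9](N)[OH:1]>>CC(C)=C(C)N[C:9](N)=[O:1].[H][H]`. This step is classed by the bonds that change in it: a hydrogen-hydrogen bond forms, a carbon-hydrogen bond breaks, a hydrogen-oxygen bond breaks and a carbon-oxygen single bond becomes a double bond; the other members are steps that start from one molecule, taken from two public data sets and computed anew, that share this pattern. The class takes in which changing bonds share an atom and leaves out all else in a structure; in size the members go up to 9 non-hydrogen atoms.

Now take the drawing atom by atom. The reactant is one neutral molecule built round C9, a saturated carbon with four substituents: the hydrogen H9, the hydroxyl oxygen O1, which carries H1, an amino group, and a second nitrogen. That second nitrogen bears one hydrogen and links C9 to a carbon-carbon double bond. The alkene carbon on the nitrogen carries one methyl group, and the other alkene carbon carries two methyl groups. C9 and O1 are directly bonded, so H9 and H1 stand on neighbouring atoms. Which bonds change? You can read all four off the drawing. C9-H9 breaks and O1-H1 breaks. H1-H9 forms, and C9-O1 rises to a double bond. What do you get at the product end? Two molecules. One is dihydrogen, made of H1 and H9. The other is a urea: C9 now bears the two nitrogens and the carbonyl oxygen O1, and O1 bears no hydrogen.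

In this class one molecule passes through the saddle point; its barriers here are measured from the minimum at the reactant end of the path, at B3LYP-D3(BJ)/def2-SVP, on that level's own geometries and harmonic frequencies, the gas ideal at 1 atm, 298.15 K. Three terms lead from the electronic barrier to the free energy of activation: zero-point energy, thermal enthalpy, and minus the temperature times the entropy, each as a change. A correction of -5.7 kcal/mol leads from this step's barrier of 55.6 kcal/mol in electronic energy to 49.9 kcal/mol in free energy. Counted over 102 of the class's steps, the correction has a median of -5.9 kcal/mol; the middle four fifths reach from -6.9 kcal/mol to -5.4 kcal/mol; the step told here lies inside that range. The rule to carry over: electronic barrier less 5.9 kcal/mol gives the barrier in free energy, within 1.0 kcal/mol for at least four in five counted steps. Here: 55.6 kcal/mol less 5.9 kcal/mol leaves 49.7 kcal/mol, against 49.9 kcal/mol computed: 0.2 kcal/mol apart, inside the margin.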